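`Clc1ccc(/[CH:2]=[CH:8]/[CH2:1][O:9][C:5](C(Cl)(Cl)Cl)=[NH:6])cc1`

C2 carries a para-chlorophenyl ring and is doubly bonded to C8. C1, a methylene carbon joined to C8, carries O9. O9 is bonded to C5, and C5 bears a trichloromethyl group and a double bond to N6, which has one hydrogen. Written out with these labels, the step is `Clc1ccc(/[CH:2]=[CH:8]/[CH2:1][O:9][C:5](C(Cl)(Cl)Cl)=[NH:6])cc1>>Clc1ccc([C@@H:2]([NH:6][C:5](C(Cl)(Cl)Cl)=[O:9])[CH:8]=[CH2:1])cc1`.

As drawn, from left to right, this step is a [3,3]-sigmatropic rearrangement of an allylic imidate to an amide (the Overman type).

N6-C2 forms and O9-C1 breaks. C5-O9 rises to a double bond, and N6-C5 drops to a single bond. C1-C8 rises to a double bond, and C8-C2 drops to a single bond. At the transition state the reacting atoms form a ring of six atoms, and its shape is a chair.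

The forecaster reasoned that a weak imino double bond would give way to a strong carbonyl. The forecaster concluded that the step would release much energy and that the transition state would be early. The aryl ring on C2 should share in the positive character at that end as O9-C1 loosens, and the trichloromethyl group should make O9 a good leaving partner. That group should also weaken N6 as a nucleophile. The forecaster inferred that O9-C1 would change before N6-C2. All the same, the forecaster pictured a single transition state with no intermediate, and it expected a path in one stage. The forecaster argued that the chlorine on the ring would add little stabilisation, and it guessed the height of the barrier from there.

For the path itself, energies are given in electronic energy at B3LYP-D3(BJ)/def2-SVP in the gas phase, unless something else is named, and a barrier is counted from the minimum at the reactant end of the path. By bond order is meant the Wiberg bond order in the IAO basis, by charge the IAO charge.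

Where does the transition state lie? The transition state lies at 43% of the stretch of the path in which the bonds change. The blind forecast that the transition state would be early does not hold: judged by how far the bond changes have come at the transition state, 46% on average (under 40% early, over 60% late), the transition state is central; the per cent of the stretch says where it lies on the way, which is another measure.

How high is the climb? The calculation gives a barrier of 34.9 kcal/mol in electronic energy above the minimum at the reactant end of the path at ωB97M-V/def2-TZVP//B3LYP-D3(BJ)/def2-SVP in the gas phase. Beside it stands a barrier of 28.7 kcal/mol in electronic energy above the minimum at the reactant end of the path at B3LYP-D3(BJ)/def2-SVP in the gas phase. The blind forecast of 27.0 kcal/mol for the barrier in electronic energy above the minimum at the reactant end of the path at B3LYP-D3(BJ)/def2-SVP in the gas phase came out 1.7 kcal/mol too low, which counts as a hit.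

The bonds to watch next are N6-C2 and O9-C1. 50% into the stretch of the path in which the bonds change, the electronic energy at B3LYP-D3(BJ)/def2-SVP in the gas phase stands at 28.3 kcal/mol above the minimum at the reactant end of the path; N6-C2 is 2.20 Å long (bond order 0.33), O9-C1 is 2.14 Å long (0.24).

Do these two bonds change together or one after the other? The blind forecast that O9-C1 would change before N6-C2 along the path holds: along the path N6-C2 lags behind O9-C1. O9-C1 is half changed at 32% of the stretch of the path in which the bonds change; N6-C2 is half changed at 62% of that stretch.

Then come N6-C2 and O9-C1 once more. 97% into the stretch of the path in which the bonds change, the electronic energy at B3LYP-D3(BJ)/def2-SVP in the gas phase stands at 7.9 kcal/mol above the minimum at the reactant end of the path; N6-C2 is 1.59 Å long (bond order 0.86), O9-C1 is 2.51 Å long (0.03).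

At 97% of that stretch the path is not yet at its end: the energy there lies 20.9 kcal/mol above the minimum at the product end of the path. The whole step has a reaction energy in electronic energy between the minima at the two ends of the path at B3LYP-D3(BJ)/def2-SVP in the gas phase that comes to -13.0 kcal/mol.

How many stages does the path take? The blind forecast that the path would run in one stage holds: the path runs in one stage.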